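Study notes on one fork, starting with what is drawn. One molecule is `[CH:9]#[N+:5][S-:2]`: C9 carries one hydrogen and is triply bonded to N5, and S2 sits on N5 as the other terminus, with the plus charge on N5 and the minus charge on S2. The alkene is `CC[CH:7]=[C:4](C)C`: C7 carries a hydrogen and the ethyl group, C4 carries two methyl groups, and a double bond joins C7 and C4. The two ends of the alkene are different, and so are the two termini of the other molecule. That leaves two ways to pair them.

One pairing is the methyl-bearing carbon at carbon path, `[CH:9]#[N+:5][S-:2].CC[CH:7]=[C:4](C)C>>CC[C@H:7]1[S:2][N:5]=[CH:9][C:4]1(C)C`. Here C9-C4 forms and S2-C7 forms, and the product is `CC[C@H]1SN=CC1(C)C`. The other pairing is the methyl-bearing carbon at sulfur path, `[CH:9]#[N+:5][S-:2].CC[CH:7]=[C:4](C)C>>CC[C@H:7]1[CH:9]=[N:5][S:2][C:4]1(C)C`. Here C9-C7 forms and S2-C4 forms, and the product is `CC[C@H:7]1[CH:9]=[N:5][S:2][C:4]1(C)C`. Both drawn products hold a five-membered ring with sulfur and nitrogen bonded to each other. What differs is the alkene carbon that ends up on sulfur: C7 on the one path, C4 on the other. On each path the C4-C7 double bond drops to a single bond, and the C9-N5 triple bond drops to a double bond.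

What would the structures alone suggest? The forecaster reasoned that the alkene would act through its occupied orbital and the other molecule through its vacant one. It reasoned that the occupied orbital would be polarized toward C7. The forecaster thought that the vacant orbital would have its large lobe on C9. That would make C9 to C7 the natural contact and would send S2 to C4. The forecaster argued that a short bond from C9 to C4 would press the small carbon end against both methyl groups. It reasoned that the large sulfur end should go on C4 with a long, soft bond. The forecaster expected that both effects would give the methyl-bearing carbon at sulfur path the lower barrier.

Unless something else is named, an energy here is an electronic energy at ωB97M-V/def2-TZVP on geometries from B3LYP-D3(BJ)/def2-SVP in the gas phase, and a barrier is counted from the separated molecules. The blind forecast that the methyl-bearing carbon at sulfur path would have the lower barrier does not hold: the barrier in electronic energy above the separated molecules at ωB97M-V/def2-TZVP//B3LYP-D3(BJ)/def2-SVP in the gas phase on the methyl-bearing carbon at carbon path, 10.9 kcal/mol, and that on the methyl-bearing carbon at sulfur path, 11.8 kcal/mol, are about the same. Put as one gap, the barrier in electronic energy above the separated molecules at ωB97M-V/def2-TZVP//B3LYP-D3(BJ)/def2-SVP in the gas phase of the methyl-bearing carbon at sulfur path and that of the methyl-bearing carbon at carbon path lie 0.9 kcal/mol apart, which counts as about the same. The methyl-bearing carbon at carbon path and the methyl-bearing carbon at sulfur path lie too close to name a winner.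

Next, the geometry at each saddle point. Each structure carries one carbon-carbon distance and one sulfur-carbon distance, the two contacts that become new ring bonds. One optimised structure has 2.20 Å for C9-C4 and 2.94 Å for S2-C7 at the transition state of the methyl-bearing carbon at carbon path. The other has 2.21 Å for C9-C7 and 2.95 Å for S2-C4 at the transition state of the methyl-bearing carbon at sulfur path.

Then, how far the bonds have come. The bond orders are of Wiberg's kind, in the IAO basis, at B3LYP-D3(BJ)/def2-SVP. Setting the paths next to each other on that measure, the two paths are about the same in the mean share of their change in bond order that the two forming bonds have made and the synchronicity, all at the transition state. As for the position along the path, the transition state is early in both paths.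

Past the saddle points lie the two ring products, and the reaction energy in electronic energy between the separate, relaxed molecules of the two sides at ωB97M-V/def2-TZVP//B3LYP-D3(BJ)/def2-SVP in the gas phase on the methyl-bearing carbon at carbon path, -52.9 kcal/mol, and that on the methyl-bearing carbon at sulfur path, -52.3 kcal/mol, are about the same. A final look at the barriers, from the method that made the geometries: the barrier in electronic energy above the separated molecules at B3LYP-D3(BJ)/def2-SVP in the gas phase on the methyl-bearing carbon at carbon path, 6.0 kcal/mol, and that on the methyl-bearing carbon at sulfur path, 6.7 kcal/mol, are about the same.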